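`C[C:1]1=[C:3](OC(F)(F)F)[CH2:5][N:2]=[N:4][CH2:9]1`

A: C1 carries a methyl group and its double-bond partner C3 carries a trifluoromethoxy group. C5 is a methylene carbon on C3, C9 is a methylene carbon on C1, and each is bonded to a ring nitrogen, N2 and N4, which share a double bond. The step as drawn is `C[C:1]1=[C:3](OC(F)(F)F)[CH2:5][N:2]=[N:4][CH2:9]1>>C[C:1]([C:3](OC(F)(F)F)=[CH2:5])=[CH2:9].[N:2]#[N:4]`.

B: Which bonds change?

A: C5-N2 and C9-N4 break. C5-C3 and C1-C9 each rise to a double bond, C3-C1 drops to a single bond, and N4-N2 rises to a triple bond.

A: The step drawn here, read from left to right, is a retro-Diels-Alder loss of dinitrogen from a 3,6-dihydropyridazine to a diene.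

B: What would one expect from those structures alone?

A: The forecaster reasoned that both carbon-nitrogen bonds would stretch in one concerted motion and that no intermediate would be needed. It reasoned that the breaking bonds would be allylic at the transition state. The forecaster expected the two substituents to change the barrier only slightly because they would sit on the forming diene backbone. From all this it expected a moderate barrier.

B: And the energy of the whole step?

A: The forecaster argued that the reaction should be strongly downhill because the nitrogen-nitrogen triple bond should outweigh the two carbon-nitrogen bonds lost. It expected conjugation in the new diene to add to that drive, and it expected twisting of the diene to take a little back.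

B: Let us put energies on this.

A: Energies are given in electronic energy at ωB97M-V/def2-TZVP//B3LYP-D3(BJ)/def2-SVP in the gas phase, unless something else is named, and a barrier is counted from the reactant at its lowest located minimum. For this saddle point the calculation finds a barrier in electronic energy above the reactant at its lowest located minimum at ωB97M-V/def2-TZVP//B3LYP-D3(BJ)/def2-SVP in the gas phase that comes to 13.5 kcal/mol. The blind forecast of 27.0 kcal/mol for the barrier in electronic energy above the reactant at its lowest located minimum at ωB97M-V/def2-TZVP//B3LYP-D3(BJ)/def2-SVP in the gas phase was 13.5 kcal/mol too high.

B: What does zero-point energy do to that barrier?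

A: It becomes a barrier in electronic energy with zero-point energy above the reactant at its lowest located minimum at ωB97M-V/def2-TZVP//B3LYP-D3(BJ)/def2-SVP in the gas phase that comes to 11.5 kcal/mol.

B: And enthalpy?

A: Here we have a barrier in enthalpy above the reactant at its lowest located minimum at ωB97M-V/def2-TZVP//B3LYP-D3(BJ)/def2-SVP in the gas phase that comes to 11.8 kcal/mol.

B: Free energy?

A: The calculation arrives at a barrier in free energy (harmonic, 1 atm) above the reactant at its lowest located minimum at ωB97M-V/def2-TZVP//B3LYP-D3(BJ)/def2-SVP in the gas phase that comes to 10.6 kcal/mol.

B: What is the treatment of low modes after Grimme?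

A: Each vibration's entropy lies between that of a harmonic oscillator and that of a free rotor, the softer the vibration the closer to the rotor, while zero-point energy and enthalpy stay harmonic. Applied to this saddle point, it yields a barrier in free energy (low modes after Grimme, 1 atm) above the reactant at its lowest located minimum at ωB97M-V/def2-TZVP//B3LYP-D3(BJ)/def2-SVP in the gas phase that comes to 11.2 kcal/mol.

B: And the standard state?

A: The calculation also holds a barrier in free energy (harmonic, 1 M) above the reactant at its lowest located minimum at ωB97M-V/def2-TZVP//B3LYP-D3(BJ)/def2-SVP in the gas phase that comes to 10.6 kcal/mol. Beside it stands a barrier in free energy (low modes after Grimme, 1 M) above the reactant at its lowest located minimum at ωB97M-V/def2-TZVP//B3LYP-D3(BJ)/def2-SVP in the gas phase that comes to 11.2 kcal/mol.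

B: And a second starting point?

A: That one comes with a barrier in electronic energy above the minimum at the reactant end of the path at ωB97M-V/def2-TZVP//B3LYP-D3(BJ)/def2-SVP in the gas phase that comes to 13.5 kcal/mol.

B: Where does the step lead?

A: The step has a reaction energy of -35.9 kcal/mol in electronic energy between the minima at the two ends of the path at ωB97M-V/def2-TZVP//B3LYP-D3(BJ)/def2-SVP in the gas phase. Alongside it, the calculation gives a reaction energy of -30.7 kcal/mol in electronic energy between the minima at the two ends of the path at B3LYP-D3(BJ)/def2-SVP in the gas phase.

B: And between the separate molecules?

A: That comparison yields a reaction energy of -36.4 kcal/mol in electronic energy between the separate, relaxed molecules of the two sides at ωB97M-V/def2-TZVP//B3LYP-D3(BJ)/def2-SVP in the gas phase. The blind forecast of -47.0 kcal/mol for the reaction energy in electronic energy between the separate, relaxed molecules of the two sides at ωB97M-V/def2-TZVP//B3LYP-D3(BJ)/def2-SVP in the gas phase was 10.6 kcal/mol too low.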